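In the diazo compound `COC(=O)[C:5](C#N)=[N+:1]=[N-:6]` the carbon C5 carries a methyl ester group and a cyano group, and it is joined through N1 to the terminal nitrogen N6, which is drawn with the negative formal charge while N1 has the positive one. The alkene `N#C[CH:2]=[CH2:8]` has a cyano group on C2 and an unsubstituted methylene end at C8. The product `COC(=O)[C@:5]1(C#N)[N:1]=[N:6][C@H:2](C#N)[CH2:8]1` is a five-membered ring in which C5 still holds both of its groups and C2 keeps its cyano group. Two new bonds are needed for this: C5-C8 forms and N6-C2 forms. As drawn, C5-N1 drops to a single bond and C8-C2 drops to a single bond. At the saddle point the reacting atoms form a ring of five atoms, with the ester carbonyl group s-trans to the C5-N1 bond. The saddle point and the minima on both sides were optimised at B3LYP-D3(BJ)/def2-SVP in the gas phase, and every other level is a single point on those structures.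

How high is the barrier of this step, and how far does the number differ from one level to another? What does each level give for the reaction energy? A convention is needed before any energy is quoted: barriers are counted from the separated molecules; unless something else is named they are given in electronic energy, in the gas phase, at B3LYP-D3(BJ)/def2-SVP.

For the barriers, with the saddle point and the minima on both sides kept as optimised at B3LYP-D3(BJ)/def2-SVP, the barrier in electronic energy above the separated molecules in the gas phase comes to 14.4 kcal/mol at B3LYP-D3(BJ)/def2-SVP, 18.5 kcal/mol at B3LYP-D3(BJ)/def2-TZVP, 16.9 kcal/mol at M06-2X/6-31G(d), 13.4 kcal/mol at PBE0-D3(BJ)/def2-SVP, 16.8 kcal/mol at PBE0-D3(BJ)/def2-TZVP and 22.6 kcal/mol at ωB97X-D/def2-TZVP.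

The reaction energies form a separate set. At the geometry's own level the calculation gives a reaction energy of -16.7 kcal/mol in electronic energy between the separate, relaxed molecules of the two sides at B3LYP-D3(BJ)/def2-SVP in the gas phase. Next stands a reaction energy of -12.7 kcal/mol in electronic energy between the separate, relaxed molecules of the two sides at B3LYP-D3(BJ)/def2-TZVP//B3LYP-D3(BJ)/def2-SVP in the gas phase. The third entry is a reaction energy of -25.4 kcal/mol in electronic energy between the separate, relaxed molecules of the two sides at M06-2X/6-31G(d)//B3LYP-D3(BJ)/def2-SVP in the gas phase. Then come a reaction energy of -24.5 kcal/mol in electronic energy between the separate, relaxed molecules of the two sides at PBE0-D3(BJ)/def2-SVP//B3LYP-D3(BJ)/def2-SVP in the gas phase and a reaction energy of -22.3 kcal/mol in electronic energy between the separate, relaxed molecules of the two sides at PBE0-D3(BJ)/def2-TZVP//B3LYP-D3(BJ)/def2-SVP in the gas phase. The set closes with a reaction energy of -19.5 kcal/mol in electronic energy between the separate, relaxed molecules of the two sides at ωB97X-D/def2-TZVP//B3LYP-D3(BJ)/def2-SVP in the gas phase.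

The shifts of the barrier against the geometry's own level are taken in the same order of levels. In electronic energy in the gas phase, the change from B3LYP-D3(BJ)/def2-SVP to B3LYP-D3(BJ)/def2-TZVP//B3LYP-D3(BJ)/def2-SVP raises the barrier, counted from the separated molecules, by 4.2 kcal/mol. In electronic energy in the gas phase, the change from B3LYP-D3(BJ)/def2-SVP to M06-2X/6-31G(d)//B3LYP-D3(BJ)/def2-SVP raises the barrier, counted from the separated molecules, by 2.5 kcal/mol. In electronic energy in the gas phase, the change from B3LYP-D3(BJ)/def2-SVP to PBE0-D3(BJ)/def2-SVP//B3LYP-D3(BJ)/def2-SVP moves the barrier, counted from the separated molecules, by 0.9 kcal/mol, which counts as about the same. In electronic energy in the gas phase, the change from B3LYP-D3(BJ)/def2-SVP to PBE0-D3(BJ)/def2-TZVP//B3LYP-D3(BJ)/def2-SVP raises the barrier, counted from the separated molecules, by 2.4 kcal/mol. In electronic energy in the gas phase, the change from B3LYP-D3(BJ)/def2-SVP to ωB97X-D/def2-TZVP//B3LYP-D3(BJ)/def2-SVP raises the barrier, counted from the separated molecules, by 8.2 kcal/mol.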